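`[CH:1]#[N+:3][O-:9].COC[C:5](C(=O)OC)=[CH2:2]>>COC[C@:5]1(C(=O)OC)[CH:1]=[N:3][O:9][CH2:2]1`

`FC(F)(F)[C:1]#[N+:3][O-:9].COC[C:5](C(=O)OC)=[CH2:2]>>COC[C@@:5]1(C(=O)OC)[C:1](C(F)(F)F)=[N:3][O:9][CH2:2]1`

Taken from left to right as drawn, each of the two reactions is a 1,3-dipolar cycloaddition of a nitrile oxide to an alkene.

The hydrogen member and the trifluoromethyl member differ at one position: the group on C1 is a hydrogen atom in the hydrogen member and a trifluoromethyl group in the trifluoromethyl member. The left-hand side of each reaction holds two separate molecules. One is the nitrile oxide, a chain of C1, N3 and O9 with a triple bond between C1 and N3, a formal positive charge on N3 and a formal negative charge on O9. The other is the alkene, in which C5 carries a methyl ester group and a methoxymethyl group and is joined by a double bond to the methylene carbon C2. The right-hand side of each reaction holds one molecule, with a five-membered ring running C1, N3, O9, C2, C5 and back to C1. In both reactions, the right-hand side has two bonds that the left-hand side has not: C1-C5 and O9-C2. C5-C2 drops to a single bond, and C1-N3 is a double bond on the right-hand side. The formal charges on N3 and O9 are gone, and no bond breaks in the drawing. The changed group stands directly on C1 on each side, an atom whose bonds change: on the left-hand side C1 is the end carbon of the nitrile oxide, and on the right-hand side it is the ring carbon between C5 and N3.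

What is compared throughout is the electronic reaction energy in the gas phase; the four numbers rest on the structures optimised at B3LYP-D3(BJ)/def2-SVP; one definition serves both members: right-hand side less left-hand side, taken between the separate, relaxed molecules of the two sides; two reaction energies within 1.0 kcal/mol of each other are too close to call; otherwise the more negative one is named as the lower. The hydrogen member has a reaction energy of -42.8 kcal/mol at M06-2X/def2-TZVP, the trifluoromethyl member one of -48.9 kcal/mol; the two differ by 6.1 kcal/mol, with the trifluoromethyl member the lower. At ωB97M-V/def2-TZVP the reaction energy of the hydrogen member is -46.3 kcal/mol and that of the trifluoromethyl member -52.6 kcal/mol: a difference of 6.3 kcal/mol, and the trifluoromethyl member lies lower. Run the trifluoromethyl member's reaction forwards and the hydrogen member's backwards, on paper: the energy of that exchange is the trifluoromethyl member's reaction energy less the hydrogen member's. From M06-2X/def2-TZVP to ωB97M-V/def2-TZVP, -3.5 kcal/mol is the shift of the hydrogen member's reaction energy and -3.7 kcal/mol that of the trifluoromethyl member's; the difference reads -6.1 kcal/mol at M06-2X/def2-TZVP and -6.3 kcal/mol at ωB97M-V/def2-TZVP and so changes by 0.2 kcal/mol. Within the class (935 counted pairs from 1,017 reactions), one reaction energy shifts by 4.2 kcal/mol and a pair's difference by 0.3 kcal/mol (median sizes); in eight pairs out of ten the difference changes by 0.6 kcal/mol at most; a lower member is named at M06-2X/def2-TZVP in 644 pairs; at ωB97M-V/def2-TZVP that member stays lower in 606, gives way in none, and the call is too close in 38; this pair is one of the pairs counted for the class. Looking ahead to the next pair of this class, take the difference as it stands at M06-2X/def2-TZVP and use that value at ωB97M-V/def2-TZVP: eight pairs out of ten stay within 0.6 kcal/mol; the lower member stays the lower in 606 of 644 pairs that can be ranked; a difference changes by 0.3 kcal/mol in the median, a reaction energy on its own shifts by 4.2 kcal/mol: at least twice as much; the accuracy of either level is not what these counts test. For this pair the rule is off by 0.2 kcal/mol, a miss within the 0.6 kcal/mol that covers eight pairs in ten; at M06-2X/def2-TZVP as at ωB97M-V/def2-TZVP, the lower reaction energy belongs to the trifluoromethyl member.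

How often such an estimate holds was counted on some computed cases of the class; for further cases it may hold less often.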